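`CO[C:6](=O)[C@@:4]1(C)[CH:2]=[CH:1][CH:7]=[C:3]1OC(C)=O`

Study notes, one step, many levels. Start with the ring of the reactant, five carbons with two double bonds. C4 is the saturated ring carbon: it holds a methyl group and, through C6, the methyl ester group. On one side of C4 stands C3, which holds an acetoxy group. On the other side stands C2, which holds a hydrogen and nothing else.

The step as drawn: `CO[C:6](=O)[C@@:4]1(C)[CH:2]=[CH:1][CH:7]=[C:3]1OC(C)=O>>CO[C:6](=O)[C@@H:2]1[C:4](C)=[C:3](OC(C)=O)[CH:7]=[CH:1]1`

As drawn, from left to right, this step is a [1,5]-sigmatropic shift of an acyl group around a cyclopentadiene ring.

Reading the two sides, C6-C4 breaks and C6-C2 forms, with C4 keeping its methyl group and C3 its acetoxy group. In the ring, C4-C3 rises to a double bond, C1-C7 rises to a double bond, C2-C1 drops to a single bond and C7-C3 drops to a single bond.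

The saddle point and the minima on both sides were optimised at B3LYP-D3(BJ)/def2-SVP in the gas phase, and every other level here is a single point on those geometries. Open questions: how high is the barrier for this move of the ester group at each level, and how far apart do the numbers lie?

Unless something else is named, barriers are counted from the reactant at its lowest located minimum and given in electronic energy, in the gas phase, at B3LYP-D3(BJ)/def2-SVP. The geometry's own level has a barrier of 29.7 kcal/mol at B3LYP-D3(BJ)/def2-SVP in the gas phase, in electronic energy, above the reactant at its lowest located minimum. Now the other levels, one basis set first. The opening single point yields a barrier of 29.8 kcal/mol at B3LYP/6-31G(d)//B3LYP-D3(BJ)/def2-SVP in the gas phase, in electronic energy, above the reactant at its lowest located minimum. Its neighbour in that basis set yields a barrier of 29.6 kcal/mol at B3LYP-D3(BJ)/6-31G(d)//B3LYP-D3(BJ)/def2-SVP in the gas phase, in electronic energy, above the reactant at its lowest located minimum. Another functional in that basis set brings a barrier of 29.8 kcal/mol at M06-2X/6-31G(d)//B3LYP-D3(BJ)/def2-SVP in the gas phase, in electronic energy, above the reactant at its lowest located minimum. Back in the basis set of the optimisation, a further functional brings a barrier of 28.1 kcal/mol at PBE0-D3(BJ)/def2-SVP//B3LYP-D3(BJ)/def2-SVP in the gas phase, in electronic energy, above the reactant at its lowest located minimum. The final level, with a basis set of its own, brings a barrier of 31.9 kcal/mol at ωB97M-V/def2-TZVP//B3LYP-D3(BJ)/def2-SVP in the gas phase, in electronic energy, above the reactant at its lowest located minimum.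

Now the two ends of the step, the product against the reactant. The geometry's own level shows a -2.7 kcal/mol reaction energy at B3LYP-D3(BJ)/def2-SVP in the gas phase, in electronic energy, between the reactant and the product, each at its lowest located minimum. The opening single point shows a -4.4 kcal/mol reaction energy at B3LYP/6-31G(d)//B3LYP-D3(BJ)/def2-SVP in the gas phase, in electronic energy, between the reactant and the product, each at its lowest located minimum. Its neighbour shows a -3.2 kcal/mol reaction energy at B3LYP-D3(BJ)/6-31G(d)//B3LYP-D3(BJ)/def2-SVP in the gas phase, in electronic energy, between the reactant and the product, each at its lowest located minimum. Next comes a -2.4 kcal/mol reaction energy at M06-2X/6-31G(d)//B3LYP-D3(BJ)/def2-SVP in the gas phase, in electronic energy, between the reactant and the product, each at its lowest located minimum. After that comes a -3.0 kcal/mol reaction energy at PBE0-D3(BJ)/def2-SVP//B3LYP-D3(BJ)/def2-SVP in the gas phase, in electronic energy, between the reactant and the product, each at its lowest located minimum. The final level shows a -2.2 kcal/mol reaction energy at ωB97M-V/def2-TZVP//B3LYP-D3(BJ)/def2-SVP in the gas phase, in electronic energy, between the reactant and the product, each at its lowest located minimum.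

So how far does each barrier lie from the one at the geometry's own level? Same order as before. For the opening single point, in electronic energy in the gas phase, the change from B3LYP-D3(BJ)/def2-SVP to B3LYP/6-31G(d)//B3LYP-D3(BJ)/def2-SVP moves the barrier, counted from the reactant at its lowest located minimum, by 0.1 kcal/mol: the two values count as about the same. For its neighbour, in electronic energy in the gas phase, the change from B3LYP-D3(BJ)/def2-SVP to B3LYP-D3(BJ)/6-31G(d)//B3LYP-D3(BJ)/def2-SVP moves the barrier, counted from the reactant at its lowest located minimum, by 0.1 kcal/mol: the two values count as about the same. Going on to the next functional, in electronic energy in the gas phase, the change from B3LYP-D3(BJ)/def2-SVP to M06-2X/6-31G(d)//B3LYP-D3(BJ)/def2-SVP moves the barrier, counted from the reactant at its lowest located minimum, by 0.1 kcal/mol: the two values count as about the same. In the basis set of the optimisation, in electronic energy in the gas phase, the change from B3LYP-D3(BJ)/def2-SVP to PBE0-D3(BJ)/def2-SVP//B3LYP-D3(BJ)/def2-SVP lowers the barrier, counted from the reactant at its lowest located minimum, by 1.6 kcal/mol. And for the final level, in electronic energy in the gas phase, the change from B3LYP-D3(BJ)/def2-SVP to ωB97M-V/def2-TZVP//B3LYP-D3(BJ)/def2-SVP raises the barrier, counted from the reactant at its lowest located minimum, by 2.2 kcal/mol.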